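`[CH:9]#[N+:8][CH2-:1].C[C:3](C=O)=[CH2:7]`

The question is how exchanging the group on C3, formyl for acetyl(methyl)amino, changes the step in which `[CH:9]#[N+:8][CH2-:1]` adds to an alkene. As drawn, N8 of `[CH:9]#[N+:8][CH2-:1]` stands between C1, a methylene end, and C9, a terminal carbon with one hydrogen. The alkene `[CH2:7]=[C:3](C)C=O` has an unsubstituted methylene carbon, C7, and a substituted carbon, C3, which carries a methyl group and the formyl group. In `[CH2:7]=[C:3](C)N(C)C(C)=O`, C3 carries the methyl group and, bound through its nitrogen, the acetyl(methyl)amino group. C1-C3 and C9-C7 form, C9-N8 drops to a double bond and C7-C3 drops to a single bond, so the varied group sits directly on an atom that gains a bond. Each product has a five-membered ring with a carbon-nitrogen double bond.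

From the structures the forecaster reasoned that the partner with the methylene end would attack as the electron-rich component and that the alkene would be the electron-poor one. The formyl group was expected to lower the empty orbital of the alkene. The forecaster thought that the acetyl(methyl)amino group would push density into the alkene and raise that orbital. The forecaster concluded that the formyl member would have the lower barrier by a clear margin.

The level is ωB97M-V/def2-TZVP//B3LYP-D3(BJ)/def2-SVP in the gas phase and the energies are given in electronic energy, unless something else is named; a barrier is counted from the separated molecules. On the ordering of the members, the blind forecast that the formyl member would have the lower barrier holds: the barrier in electronic energy above the separated molecules at ωB97M-V/def2-TZVP//B3LYP-D3(BJ)/def2-SVP in the gas phase for the formyl member, 2.7 kcal/mol, is lower than that for the acetyl(methyl)amino member, 11.0 kcal/mol. The blind forecast of 6.0 kcal/mol for the gap by which the formyl member would lie below the other, both barriers taken in electronic energy above the separated molecules at ωB97M-V/def2-TZVP//B3LYP-D3(BJ)/def2-SVP in the gas phase, came out 2.3 kcal/mol too small. In the calculation, the barrier in electronic energy above the separated molecules at ωB97M-V/def2-TZVP//B3LYP-D3(BJ)/def2-SVP in the gas phase of the acetyl(methyl)amino member lies 8.3 kcal/mol above that of the formyl member. A second pair of barriers comes from the method used for the geometries: the barrier in electronic energy above the separated molecules at B3LYP-D3(BJ)/def2-SVP in the gas phase for the formyl member, -0.7 kcal/mol, is lower than that for the acetyl(methyl)amino member, 7.8 kcal/mol.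

Now the two transition states, taken at the bonds that form. By bond order is meant the Wiberg bond order in the IAO basis, by charge the IAO charge, at B3LYP-D3(BJ)/def2-SVP. The bonds to ask about are C1-C3, which forms at the carbon bearing the group, and C9-C7, which forms at the methylene carbon. The calculation finds that the mean share of their change in bond order that the two forming bonds have made at the transition state of the formyl member, 21%, is smaller than that at the transition state of the acetyl(methyl)amino member, 27%, and the transition state is early in both members. C9-C7 and C1-C3 are about equally far along at the transition state of the acetyl(methyl)amino member. On how evenly the two bonds change, the synchronicity at the transition state of the formyl member, 0.70, is smaller than that at the transition state of the acetyl(methyl)amino member, 0.91. The step ends in the five-membered ring: the reaction energy in electronic energy between the separate, relaxed molecules of the two sides at ωB97M-V/def2-TZVP//B3LYP-D3(BJ)/def2-SVP in the gas phase for the formyl member, -72.7 kcal/mol, and that for the acetyl(methyl)amino member, -72.9 kcal/mol, are about the same.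

Back at the transition states, the charges on the reacting carbons come next, beginning with the atom that bears the group. Here the charge on C3 at the transition state of the formyl member, -0.07 e, is more negative than that at the transition state of the acetyl(methyl)amino member, 0.05 e. For the other end of that forming bond, the charge on C1 at the transition state of the formyl member, -0.21 e, and that at the transition state of the acetyl(methyl)amino member, -0.21 e, are about the same. On the methylene carbon of the alkene, the charge on C7 at the transition state of the formyl member, -0.25 e, is more positive than that at the transition state of the acetyl(methyl)amino member, -0.31 e. Does the charge on C7 go along with the barrier in this pair? In this pair the lower barrier in electronic energy above the separated molecules at ωB97M-V/def2-TZVP//B3LYP-D3(BJ)/def2-SVP in the gas phase goes with the less negative charge on C7 at the transition state.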